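Question: how high is the barrier of the step `O=[C:8]1[O:1][CH2:6][CH:3]=[CH:4][C@@H:5]1Cc1ccccc1>>O=[C:8]=[O:1].c1ccc(C/[CH:5]=[CH:4]/[CH:3]=[CH2:6])cc1`, and how does the number change with the way it is counted?

The bonds that have to break are C5-C8 and C6-O1. No bond forms between atoms that were unbonded. The other changes lie in bonds that stay: C5-C4 rises to a double bond, C3-C6 rises to a double bond and O1-C8 rises to a double bond, while C4-C3 drops to a single bond. The reactant `O=[C:8]1[O:1][CH2:6][CH:3]=[CH:4][C@@H:5]1Cc1ccccc1` is a six-membered ring with the ester group within the ring and a benzyl group on one ring carbon. With C5-C8 and C6-O1 gone, the ring is open at two places and the one molecule falls into two. C8 and O1 leave with the carbonyl oxygen as `O=C=O`, and the chain C5, C4, C3, C6 ends as `[CH2:6]=[CH:3]/[CH:4]=[CH:5]/Cc1ccccc1`, with the benzyl group on C5.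

The step drawn here, read from left to right, is a retro-hetero-Diels-Alder loss of carbon dioxide from a 3,6-dihydro-2-pyranone to a diene.

Two things about the barrier are open. From which point on the energy profile is the climb counted, and does another zero give another number? How far does the number move when the same structures are evaluated at other levels?

To fix the terms, barriers are counted from the reactant at its lowest located minimum; unless something else is named they are given in electronic energy, in the gas phase, at ωB97M-V/def2-TZVP//B3LYP-D3(BJ)/def2-SVP. The step has a barrier in electronic energy above the reactant at its lowest located minimum at ωB97M-V/def2-TZVP//B3LYP-D3(BJ)/def2-SVP in the gas phase that comes to 44.4 kcal/mol.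

A second starting point is available: the minimum that the path reaches at its reactant end. From this minimum the calculation reports a barrier in electronic energy above the minimum at the reactant end of the path at ωB97M-V/def2-TZVP//B3LYP-D3(BJ)/def2-SVP in the gas phase that comes to 44.4 kcal/mol.

Now the level of theory, the second open question. With the saddle point and the minima on both sides kept as optimised at B3LYP-D3(BJ)/def2-SVP, the barrier in electronic energy above the reactant at its lowest located minimum in the gas phase comes to 39.0 kcal/mol at B3LYP-D3(BJ)/def2-SVP, 47.3 kcal/mol at M06-2X/6-31G(d), 45.8 kcal/mol at M06-2X/def2-TZVP, 46.1 kcal/mol at ωB97X-D/def2-SVP and 44.4 kcal/mol at ωB97M-V/def2-TZVP.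

Each of these figures can also be set against the one from the level that produced the geometries. Taking the levels in turn, going from B3LYP-D3(BJ)/def2-SVP to M06-2X/6-31G(d)//B3LYP-D3(BJ)/def2-SVP, in electronic energy in the gas phase, raises the barrier, counted from the reactant at its lowest located minimum, by 8.3 kcal/mol. Next, going from B3LYP-D3(BJ)/def2-SVP to M06-2X/def2-TZVP//B3LYP-D3(BJ)/def2-SVP, in electronic energy in the gas phase, raises the barrier, counted from the reactant at its lowest located minimum, by 6.8 kcal/mol. Finally, going from B3LYP-D3(BJ)/def2-SVP to ωB97X-D/def2-SVP//B3LYP-D3(BJ)/def2-SVP, in electronic energy in the gas phase, raises the barrier, counted from the reactant at its lowest located minimum, by 7.1 kcal/mol.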